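How far can someone get with this step from the structures alone, before any calculation?

Let us begin with what the forecaster could see, and what not. It saw the structures and the bonds that change, and it saw no number of the calculation. The reaction as drawn is `C[N:7]=[N+:3]=[N-:5].COC(=O)C[C:6]#[CH:9]>>COC(=O)C[c:6]1[n:7](C)[n:3][n:5][cH:9]1`. The step drawn here, read from left to right, is a 1,3-dipolar cycloaddition of an azide to an alkyne. Partner A is `C[N:7]=[N+:3]=[N-:5]`, which bears N3, N5 and N7, and partner B is `[CH:9]#[C:6]CC(=O)OC`, which bears C6 and C9.

Now read the labels. Going round the product ring, N7 is bonded to N3, N3 to N5, N5 to C9, C9 to C6 and C6 back to N7. That gives a five-membered ring. N7 carries the methyl group and C9 keeps its hydrogen. C6 carries a methylene, and that methylene joins it to the ester group. Two new bonds close the ring, N7-C6 and N5-C9. The methyl group and the methylene stand on neighbouring ring atoms.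

Follow the reasoning on the barrier next. The forecaster reasoned that the methylene kept the ester group out of conjugation with the triple bond. It judged the pull of the ester group on the alkyne to be weak and the azide to be a simple one. The forecaster concluded that both molecules were unactivated and expected that to push the barrier up. It reasoned that the loss of entropy on bringing two molecules together would add a further penalty.

The lengths came from a different line of thought. The forecaster mistook N5 for the more nucleophilic end, which in an azide is the substituted nitrogen, here N7. It reasoned that C9 was the more electrophilic end of the alkyne. From this the forecaster expected N5-C9 to be the shorter of the two new bonds. It thought the methyl group and the methylene would be pushed toward each other, and that N7-C6 would be the longer bond.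

One question remained, the look of the transition state. The forecaster reasoned that the ring would be only partly formed at that point. It concluded that the transition state would lie centrally between reactants and product.

Now we can turn to the calculation. It locates a saddle point with a single imaginary frequency of 441i cm-1, and along the path the bonds change in one stage. At this saddle point the reacting atoms form a ring of five atoms.

Look at the bond from the methyl-bearing nitrogen to the carbon with the methylene. The optimised structure has N7-C6 measuring 2.23 Å at the transition state. The forecast of 2.30 Å for N7-C6 was 0.07 Å too long, which counts as a hit. Move to the other end of the azide, where the structure has N5-C9 measuring 2.12 Å. The forecast of 2.18 Å for N5-C9 was 0.06 Å too long, which counts as a hit. For scale, the ring at the close of the path has N7-C6 measuring 1.36 Å at the product end of the path and N5-C9 measuring 1.36 Å.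

Lengths alone give only part of the answer, so we need one definition: by bond order is meant the Wiberg bond order in the IAO basis, by charge the IAO charge, at B3LYP-D3(BJ)/def2-SVP. The two new bonds carry a bond order of 0.26 for N7-C6 at the transition state and a bond order of 0.33 for N5-C9. The bonds that were already there carry a bond order of 1.47 for N7-N3, a bond order of 2.09 for N3-N5 and a bond order of 2.53 for C6-C9. Set against the whole path, N7-C6 stands at 21% of its change in bond order, and N5-C9 stands at 24% of its change in bond order. On average the two forming bonds stand at 22% of their change in bond order, with a synchronicity of 0.92 at the transition state. The blind forecast that the transition state would be central does not hold: the transition state is early.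

That leaves the energies, and here one convention applies: the setting, unless another is named: free energy (low modes after Grimme, 1 M), ωB97M-V/def2-TZVP//B3LYP-D3(BJ)/def2-SVP, the gas phase, with a barrier measured from the separated molecules. The step as a whole comes out with a -59.8 kcal/mol reaction energy at ωB97M-V/def2-TZVP//B3LYP-D3(BJ)/def2-SVP in the gas phase, in free energy (low modes after Grimme, 1 M), between the separate, relaxed molecules of the two sides. The frontier orbitals of the two molecules come next. Partner A has the HOMO of partner A at -7.0 eV at B3LYP-D3(BJ)/def2-SVP and the LUMO of partner A at -0.8 eV at B3LYP-D3(BJ)/def2-SVP. Partner B has the HOMO of partner B at -7.3 eV at B3LYP-D3(BJ)/def2-SVP and the LUMO of partner B at -0.1 eV at B3LYP-D3(BJ)/def2-SVP. Pairing them across, the gap from the HOMO of partner A to the LUMO of partner B at B3LYP-D3(BJ)/def2-SVP, 7.0 eV, is larger than the gap from the HOMO of partner B to the LUMO of partner A at B3LYP-D3(BJ)/def2-SVP, 6.6 eV.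

Now the barrier itself: level after level on the same structures (the saddle point and the minima on both sides, from B3LYP-D3(BJ)/def2-SVP), the barrier in free energy (low modes after Grimme, 1 M) above the separated molecules in the gas phase reads 23.8 kcal/mol at B3LYP-D3(BJ)/def2-SVP, 28.3 kcal/mol at B3LYP-D3(BJ)/def2-TZVP, 23.8 kcal/mol at PBE0-D3(BJ)/def2-SVP, 28.0 kcal/mol at ωB97X-D/def2-SVP and 30.2 kcal/mol at ωB97M-V/def2-TZVP. The blind forecast of 34.5 kcal/mol for the barrier in free energy (low modes after Grimme, 1 M) above the separated molecules at ωB97M-V/def2-TZVP//B3LYP-D3(BJ)/def2-SVP in the gas phase was 4.3 kcal/mol too high.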